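`Br[c:8]1[cH:3][cH:5]o[cH:1]1.CC1(C)CC(C)(C)[C:2]1=[S:7]`

Bromine sits on C8 of the furan `Br[c:8]1[cH:3][cH:5]o[cH:1]1`, with C1 on one side of it and C3 on the other. C1 and C5 each carry a hydrogen, and both are bonded to the ring oxygen. In the partner `CC1(C)CC(C)(C)[C:2]1=[S:7]`, C2 is the thione carbon of a four-membered ring, and the two ring carbons beside it carry two methyl groups each.

The step as drawn is `Br[c:8]1[cH:3][cH:5]o[cH:1]1.CC1(C)CC(C)(C)[C:2]1=[S:7]>>CC1(C)CC(C)(C)[C:2]12[C@H:5]1O[C@H:1]([C:8](Br)=[CH:3]1)[S:7]2`. The step drawn here, read from left to right, is a hetero-Diels-Alder reaction of a diene with a thiocarbonyl compound.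

Two bonds form, C5-C2 and C1-S7, which puts the sulfur on C1, next to the carbon that holds the bromine. C5-C3 and C8-C1 drop to single bonds, and C2-S7 drops to a single bond as well. C3-C8 rises to a double bond, leaving the bromine on an alkene carbon.

The saddle point and the minima on both sides were optimised at B3LYP-D3(BJ)/def2-SVP, and every other level here is a single point on those structures. Any barrier I read in a paper is a barrier at some level. How high is this one at the geometry's own level, and what does each of the others make of the same saddle point? What follows is electronic energy at B3LYP-D3(BJ)/def2-SVP in the gas phase, with each barrier counted from the separated molecules, wherever nothing else is named.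

The geometry's own level gives a barrier of 14.3 kcal/mol in electronic energy above the separated molecules at B3LYP-D3(BJ)/def2-SVP in the gas phase. The first single point on these structures gives a barrier of 27.0 kcal/mol in electronic energy above the separated molecules at B3LYP/6-31G(d)//B3LYP-D3(BJ)/def2-SVP in the gas phase. Next in line stands a barrier of 17.9 kcal/mol in electronic energy above the separated molecules at ωB97X-D/def2-SVP//B3LYP-D3(BJ)/def2-SVP in the gas phase. Keeping that functional and changing the basis set, the calculation has a barrier of 21.4 kcal/mol in electronic energy above the separated molecules at ωB97X-D/def2-TZVP//B3LYP-D3(BJ)/def2-SVP in the gas phase. A further functional on that basis set gives a barrier of 17.6 kcal/mol in electronic energy above the separated molecules at ωB97M-V/def2-TZVP//B3LYP-D3(BJ)/def2-SVP in the gas phase.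

Where does the product stand against the two starting molecules? The geometry's own level has a reaction energy that comes to -5.8 kcal/mol in electronic energy between the separate, relaxed molecules of the two sides at B3LYP-D3(BJ)/def2-SVP in the gas phase. The first single point has a reaction energy that comes to 7.3 kcal/mol in electronic energy between the separate, relaxed molecules of the two sides at B3LYP/6-31G(d)//B3LYP-D3(BJ)/def2-SVP in the gas phase. Next stands a reaction energy that comes to -8.5 kcal/mol in electronic energy between the separate, relaxed molecules of the two sides at ωB97X-D/def2-SVP//B3LYP-D3(BJ)/def2-SVP in the gas phase. Then comes a reaction energy that comes to -5.3 kcal/mol in electronic energy between the separate, relaxed molecules of the two sides at ωB97X-D/def2-TZVP//B3LYP-D3(BJ)/def2-SVP in the gas phase, and the final single point brings a reaction energy that comes to -9.5 kcal/mol in electronic energy between the separate, relaxed molecules of the two sides at ωB97M-V/def2-TZVP//B3LYP-D3(BJ)/def2-SVP in the gas phase.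

Back to the barrier: how far does each single point stand from the geometry's own number? For the first one, with B3LYP-D3(BJ)/def2-SVP as the reference, B3LYP/6-31G(d)//B3LYP-D3(BJ)/def2-SVP gives a barrier, counted from the separated molecules, that is 12.7 kcal/mol higher, in electronic energy in the gas phase. On the next, with B3LYP-D3(BJ)/def2-SVP as the reference, ωB97X-D/def2-SVP//B3LYP-D3(BJ)/def2-SVP gives a barrier, counted from the separated molecules, that is 3.6 kcal/mol higher, in electronic energy in the gas phase. With the basis set changed, with B3LYP-D3(BJ)/def2-SVP as the reference, ωB97X-D/def2-TZVP//B3LYP-D3(BJ)/def2-SVP gives a barrier, counted from the separated molecules, that is 7.1 kcal/mol higher, in electronic energy in the gas phase. And for the final one, with B3LYP-D3(BJ)/def2-SVP as the reference, ωB97M-V/def2-TZVP//B3LYP-D3(BJ)/def2-SVP gives a barrier, counted from the separated molecules, that is 3.3 kcal/mol higher, in electronic energy in the gas phase.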